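The bonds to be broken and the bonds to be made, by atom label, come straight from the drawn step: `C[N:7]1[C:4](=[O:9])[C:8](=[O:2])[CH:1]=[C:10]1c1cccc(Cl)c1>>C/[N:7]=[C:10](\c1cccc(Cl)c1)[CH:1]=[C:8]=[O:2].[C-:4]#[O+:9]`. The step drawn here, read from left to right, is a loss of carbon monoxide from a pyrrole-2,3-dione to an imidoylketene.

The reactant is a five-membered ring of N7, C4, C8, C1 and C10. N7 carries a methyl group and has ring bonds to C4 and C10. C4 is a carbonyl carbon, double-bonded to O9 and joined to N7 on one side and to C8 on the other. C8 is a second carbonyl carbon, double-bonded to O2 and joined to C1, which places two carbonyl groups on neighbouring ring atoms. C1 carries one hydrogen and a double bond to C10. C10 carries the meta-chlorophenyl group and closes the ring back to N7.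

Two bonds break: N7-C4 and C4-C8. Both are ring bonds, and both belong to C4. That frees C4 and O9 as one two-atom fragment. C4-O9, drawn double in the reactant, is the triple bond of carbon monoxide in the product, with the formal negative charge on C4 and the formal positive charge on O9. No new bond appears between atoms that are unbonded in the reactant. The other changes are changes of bond type along the atoms that stay behind. N7-C10 rises to a double bond. C1-C10 drops to a single bond. C8-C1 rises to a double bond. The organic product has an open chain in place of the five-membered ring, and what is new in it is the carbon-nitrogen double bond at C10 and the ketene unit, in which C8 bears double bonds to C1 and to O2.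

Counted from the reactant at its lowest located minimum; in this class one molecule passes through the saddle point; all at B3LYP-D3(BJ)/def2-SVP in the gas phase, the geometries and harmonic frequencies too. Added here is the change in zero-point energy, the energy that a molecule's vibrations keep even at absolute zero. A correction of -3.5 kcal/mol leads from 45.1 kcal/mol in electronic energy to 41.6 kcal/mol with zero-point energy. In the 176 reactions counted for this class the median correction is -3.5 kcal/mol, four in five from -3.7 kcal/mol to -3.2 kcal/mol. Taking 3.5 kcal/mol off the electronic barrier of each of these reactions gave the one with zero-point energy to within 0.3 kcal/mol in at least four cases in five: the margin to keep. For this reaction the median correction gives 41.6 kcal/mol, the computed barrier 41.6 kcal/mol: a gap of 0.0 kcal/mol, inside the margin.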